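In `C/[N:4]=[N+:5](\C)[N-:6]C(=O)C(F)(F)F.C/[CH:9]=[CH:1]\C>>C[N:4]1[N:5](C)[N:6](C(=O)C(F)(F)F)[C@H:1](C)[C@@H:9]1C`, every reacting atom but one of the chain and of the alkene carries a methyl group as drawn: N4, N5, C9 and C1 each bear one, while N6 bears a trifluoroacetyl group. The step drawn here, read from left to right, is a 1,3-dipolar cycloaddition of an azimine to an alkene. The azimine `C/[N:4]=[N+:5](\C)[N-:6]C(=O)C(F)(F)F` is an open chain of three nitrogen atoms, N4, N5 and N6. N4 is joined to N5 by a double bond, with the two methyl groups drawn cis across it, and N5 is joined to N6 by a single bond. N5 bears the formal positive charge and N6 the formal negative charge, and the molecule as drawn is neutral overall. The carbonyl carbon of the trifluoroacetyl group is bonded directly to N6, and that carbonyl carbon also carries a trifluoromethyl group. In the alkene `C/[CH:9]=[CH:1]\C`, C9 and C1 are joined by a double bond, each bears one hydrogen and one methyl group, and the two methyl groups are drawn cis. Two bonds form between the partners. N4-C9 is a new bond, and N6-C1 is a new bond. The two end atoms of the nitrogen chain are thereby each tied to one alkene carbon. In the same step, N4-N5 drops to a single bond and C9-C1 drops to a single bond. The formal charges on N5 and N6 are absent from the product. That product, `C[C@@H:1]1[C@H:9](C)[N:4](C)[N:5](C)[N:6]1C(=O)C(F)(F)F`, is a saturated five-membered ring of three nitrogen atoms and two carbon atoms, and its atoms run N4, N5, N6, C1, C9 around the ring. Each ring atom keeps the substituent it carried in its partner, with methyl groups on N4, N5, C1 and C9 and the trifluoroacetyl group on N6. C1 thus stands next to the acylated nitrogen N6, and C9 stands next to the methylated nitrogen N4. C1 and C9 are drawn as stereocentres, each bearing one hydrogen. At the saddle point, the reacting atoms N4, N5, N6, C1 and C9 form a ring of five atoms, and the shape of this transition state is endo. Counted from the complex of the two partners, the energies are electronic, at B3LYP-D3(BJ)/def2-SVP in the gas phase; how far a bond has come is measured by the share made of its change in Wiberg bond order from end to end of the path. The step has a barrier of 12.8 kcal/mol and a reaction energy of -33.7 kcal/mol. The saddle point has N4-C9 at 2.16 Å (bond order 0.38) and N6-C1 at 2.13 Å (bond order 0.34). The 45 steps of its class, computed alike, have a median of 39% for how far the two forming bonds have come at the saddle point, and eight of ten lie between 35% and 41%; here it is 37% on the mean: this step lies inside that span. Cut in two at their median reaction energy, -26.9 kcal/mol, these steps part so: the more downhill half has its saddle points at a median of 38%, the other half at 40%: in this class the bonds have come less far at the saddle points of the more downhill steps; this step is of the more downhill half. From class to class: of the 87 classes computed alike, the third whose median reaction energies are the most downhill (-107.9 kcal/mol to -31.5 kcal/mol) has its classes' saddle points at a median of 27%, the middle third 39%, the third at the uphill end (-9.5 kcal/mol to +39.7 kcal/mol) 51%; this step's class, at -26.9 kcal/mol, is of the middle third; for related steps textbooks know this direction, the more downhill the earlier the saddle point, as the Hammond postulate. Eight of ten or more of the steps of this step's class keep within 4 points of its median; allow for as much on a next step of the class; less far the more downhill that next step is.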